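Nothing goes on trust here. The drawings open the account: `C[C:9](=[CH2:12])[CH2:8]/[CH:14]=[CH:11]/O>>C[C:9]([CH3:12])=[CH2:8].O[C:11]#[CH:14]` is the first reaction, and `C=[CH:4][C:1](=O)[C:3](=C)[CH:2]=O>>C=[C:3]=[C:1]=O.C=[CH:4][CH:2]=O` is the second reaction.

Start with what goes into the first reaction, and check it atom by atom. C9 carries a methyl group and a methylene end, C12, and is joined through the methylene carbon C8 to C14. C14 is double-bonded to C11, which bears the hydroxyl group and the hydrogen H11. The molecule is an enol at one end and an alkene at the other, with C8 standing between the two double bonds. Its hydrogens sit on the methyl group, on C12, C8, C14 and C11, and on the oxygen. Which bonds must change? H11 moves from C11 to C12: C12-H11 forms and H11-C11 breaks. C8-C14 breaks in the same step, and the chain is cut between C8 and C14. C11-C14 rises to a triple bond, C9-C8 rises to a double bond, and C12-C9 drops to a single bond. The test of any such scheme is a count at each carbon. C12 takes up H11 and ends as a methyl group, C8 keeps its own hydrogens and ends as a methylene end on C9, and C9 holds four bonds on both sides of the arrow. C11 keeps its hydroxyl group and C14 keeps its hydrogen, with the triple bond between them. What stands at the end that was absent at the start is that carbon-carbon triple bond with a hydroxyl group on it, beside an alkene with two methyl groups on C9. At the transition state the reacting atoms form a ring of six atoms, read round as C12, H11, C11, C14, C8 and C9.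

Each barrier is counted from the minimum at the reactant end of the path; all stand at ωB97M-V/def2-TZVP on geometries from B3LYP-D3(BJ)/def2-SVP in the gas phase. Temperature 298.15 K; zero-point and thermal terms from a frequency calculation at B3LYP-D3(BJ)/def2-SVP. For the first reaction, in kcal/mol: 81.0 in electronic energy, 76.3 with zero-point energy, 76.3 as an enthalpy, 76.7 as a free energy (harmonic, 1 atm), 76.5 as a free energy (low modes after Grimme, 1 M).

The second reaction starts from a ketone. Its carbonyl carbon C1 carries a vinyl group through C4 and is joined to C3. C3 carries a methylene group by a double bond and a formyl group through C2. The molecule holds two carbonyl groups and two carbon-carbon double bonds, and its hydrogens sit on the two methylene ends, on C4 and on C2. Here the changes run between carbons: C1-C4 breaks, C3-C2 breaks, and C2-C4 forms, which hands the vinyl group over to the formyl carbon. C1-C3 rises to a double bond. The same count at each carbon applies. C3 ends with a double bond on each side, one to its methylene carbon and one to C1, and C1 keeps its oxygen, which gives a chain of three cumulated double bonds running out to that oxygen. C2 keeps its oxygen and its hydrogen and now bears the vinyl group. The product at that end is an unsaturated aldehyde. Every bond to hydrogen stands on both sides of the arrow. Counted round C1, C3, C2 and C4, the reacting atoms form a ring of four atoms at the transition state.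

For the second reaction, in kcal/mol: 80.4 in electronic energy, 77.6 with zero-point energy, 77.4 as an enthalpy, 78.7 as a free energy (harmonic, 1 atm), 78.1 as a free energy (low modes after Grimme, 1 M). From 1 atm to 1 M neither free-energy barrier moves: in each reaction one species becomes one saddle point. Apart from the standard state, the last step moves the first reaction's barrier by -0.2 and the second's by -0.6 kcal/mol: the low modes' treatment after Grimme.

Back to the drawings, with the labels left aside. Each reaction breaks two bonds and makes one new bond. In the enol one breaking bond joins carbon to hydrogen and the other joins carbon to carbon, while in the ketone both join carbon to carbon. The new bond joins carbon to hydrogen in the enol and carbon to carbon in the ketone. No bond to oxygen forms or breaks in either drawing. The ring of reacting atoms holds six atoms in the enol, a hydrogen among them, and four carbons in the ketone. Put the enol beside the ketone: in the first reaction a hydrogen is among the atoms whose bonds form or break, in the second reaction none is; both start from one molecule and end as more than one; the two are paired because their electronic barriers lie within 5.0 kcal/mol, their heavy atoms within three, they share no molecule and are not of one class. The two barriers, within 1.0 kcal/mol of each other in electronic energy, lie 1.6 kcal/mol apart in free energy (low modes after Grimme, 1 M), the second reaction's the higher. Zero-point energy changes the first reaction's barrier less the second's by -1.9, the step to enthalpy by +0.2, the step to free energy by -0.9 and the last step by +0.4 kcal/mol: -2.2 kcal/mol in all, from +0.6 kcal/mol in electronic energy to -1.6 kcal/mol in free energy (low modes after Grimme, 1 M); a plus raises the first reaction's barrier against the second's. Of the four steps zero-point energy moves the gap most; in 81 of every 100 pairs of this kind (a hydrogen at the changing bonds in one reaction alone; both from one molecule to more than one) chosen as this one is, computed alike, in which one step leads at all, the same step leads. With zero-point energy the first reaction's barrier changes by -4.7 and the second reaction's by -2.8 kcal/mol: the lower step is the first reaction's.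

Look again at H11-C11: in the enol it sits at the end of the chain, on the carbon that also bears the hydroxyl group. Before anything changes the first reaction has ten bonds to hydrogen as drawn, the second six. Above 2,500 cm-1 the first reaction has ten modes in the reactant and nine at the saddle point, the second six and six; in both the first count equals the number of bonds to hydrogen atoms; H11-C11, the one bond to hydrogen that breaks in the first reaction, stands beside one such mode that is missing at its saddle point; the second reaction has no bond to hydrogen that breaks and keeps every such mode. The first reaction's zero-point step has -4.1 from the modes above 2,500 cm-1 and -0.6 kcal/mol from all other modes together, the second's -0.5 and -2.3 kcal/mol: the part of the modes above 2,500 cm-1 is the lower in the first reaction. In this pair, as in 82 of 100 of its kind, the lower zero-point step is that of the reaction with a hydrogen among the atoms whose bonds form or break; here every pair of the kind is counted, whichever step leads, and only the two zero-point steps are compared. The modes above 2,500 cm-1 are the stretches of the bonds to hydrogen; in the first reaction the hydrogen whose bond breaks has no such stretch at the saddle point, and that stretch's zero-point energy comes off the barrier; the modes above 2,500 cm-1 put 3.6 kcal/mol between the two zero-point steps, and all other modes together close 1.7 kcal/mol of that gap again.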